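On the left of `C[B:7](C)[CH2:2]/[CH:6]=[CH:5]/C1CCC1>>C[B:7](C)[C@@H:5](C1CCC1)[CH:6]=[CH2:2]`, B7 carries two methyl groups and sits on the methylene carbon C2. C2 is joined to C6, and C6 is double-bonded to C5, the carbon that bears the ring. That ring has four carbons. On the right, B7 sits on C5, next to the ring, and the double bond has moved out to the end of the chain. B7-C5 forms and B7-C2 breaks; C2-C6 rises to a double bond and C6-C5 drops to a single bond. The step drawn here, read from left to right, is a 1,3-borotropic shift of an allylboron compound.

I want one number for this step, yet one saddle point can be quoted as several, all correct. How high is the barrier? From which point is it counted? What becomes of it when the method changes on the same geometries, and what when a solvent is put around it?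

To begin with, energies are given in electronic energy at ωB97M-V/def2-TZVP//B3LYP-D3(BJ)/def2-SVP in the gas phase, unless something else is named, and a barrier is counted from the reactant at its lowest located minimum. On that footing, this shift has a barrier of 12.3 kcal/mol in electronic energy above the reactant at its lowest located minimum at ωB97M-V/def2-TZVP//B3LYP-D3(BJ)/def2-SVP in the gas phase.

Only one molecule takes part here, so there are no partners to pull apart. The minimum at the reactant end of the path is a starting point of its own, and counting from it, the shift has a barrier of 12.3 kcal/mol in electronic energy above the minimum at the reactant end of the path at ωB97M-V/def2-TZVP//B3LYP-D3(BJ)/def2-SVP in the gas phase.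

Now keep the structures and change the method. On the geometries optimised at B3LYP-D3(BJ)/def2-SVP, the saddle point's and those of the minima on both sides, the barrier in electronic energy above the reactant at its lowest located minimum in the gas phase comes to 14.9 kcal/mol at B3LYP-D3(BJ)/def2-SVP, 17.2 kcal/mol at B3LYP/6-31G(d), 11.2 kcal/mol at M06-2X/6-311+G(d,p), 9.7 kcal/mol at M06-2X/6-31G(d) and 12.3 kcal/mol at ωB97M-V/def2-TZVP. Each of these can be set beside the method that made the geometries. For the first comparison, going from B3LYP-D3(BJ)/def2-SVP to B3LYP/6-31G(d)//B3LYP-D3(BJ)/def2-SVP, in electronic energy in the gas phase, raises the barrier, counted from the reactant at its lowest located minimum, by 2.3 kcal/mol. The next two comparisons run like this: going from B3LYP-D3(BJ)/def2-SVP to M06-2X/6-311+G(d,p)//B3LYP-D3(BJ)/def2-SVP, in electronic energy in the gas phase, lowers the barrier, counted from the reactant at its lowest located minimum, by 3.7 kcal/mol, and going from B3LYP-D3(BJ)/def2-SVP to M06-2X/6-31G(d)//B3LYP-D3(BJ)/def2-SVP, in electronic energy in the gas phase, lowers the barrier, counted from the reactant at its lowest located minimum, by 5.2 kcal/mol.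

Last comes the surrounding medium, with two solvents and two models of each. For the first solvent, going from the gas phase to a conductor-like polarizable continuum model of acetonitrile at B3LYP-D3(BJ)/def2-SVP, in electronic energy, moves the barrier, counted from the reactant at its lowest located minimum, by 0.4 kcal/mol, which counts as about the same, and going from the gas phase to the SMD (solvation model based on density) continuum model of acetonitrile at B3LYP-D3(BJ)/def2-SVP, in electronic energy, moves the barrier, counted from the reactant at its lowest located minimum, by 0.4 kcal/mol, which counts as about the same. For the second, going from the gas phase to a conductor-like polarizable continuum model of toluene at B3LYP-D3(BJ)/def2-SVP, in electronic energy, moves the barrier, counted from the reactant at its lowest located minimum, by 0.2 kcal/mol, which counts as about the same, and going from the gas phase to the SMD (solvation model based on density) continuum model of toluene at B3LYP-D3(BJ)/def2-SVP, in electronic energy, moves the barrier, counted from the reactant at its lowest located minimum, by 0.0 kcal/mol, which counts as about the same.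

Where does the step lead? It ends at `C=C[C@@H](B(C)C)C1CCC1`, with boron on the ring-bearing carbon. The path has a reaction energy in electronic energy between the minima at the two ends of the path at B3LYP-D3(BJ)/def2-SVP in the gas phase that comes to 2.9 kcal/mol. It also has a reaction energy in electronic energy between the minima at the two ends of the path at ωB97M-V/def2-TZVP//B3LYP-D3(BJ)/def2-SVP in the gas phase that comes to 2.1 kcal/mol.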